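All four paths share one skeleton and one change. I draw the ring first: `O=[S@@:6]1[O:4][CH2:5][CH:9]=[CH:8][C@@H:3]1c1ccccc1F`. The four paths start from this ring or a stereoisomer of it. S6, O4, C5, C9, C8 and C3 close a ring of six atoms. S6 carries one further oxygen. C3 carries the fluorophenyl group. C8 and C9 hold the double bond of the ring.

Now I write the step: `O=[S@@:6]1[O:4][CH2:5][CH:9]=[CH:8][C@@H:3]1c1ccccc1F>>O=[S:6]=[O:4].Fc1ccccc1/[CH:3]=[CH:8]/[CH:9]=[CH2:5]`. Two bonds break, C3-S6 and C5-O4. The ring opens into two molecules, `O=[S:6]=[O:4]` and a diene. I fix my terms here: by bond order is meant the Wiberg bond order in the IAO basis, by charge the IAO charge, at B3LYP-D3(BJ)/def2-SVP. C3-C8 rises to a double bond. C9-C5 rises to a double bond. O4-S6 rises to a double bond. C8-C9 drops to a single bond.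

The same bonds change on every path. Only the names tell the paths apart: endo E-alkene, endo Z-alkene, exo E-alkene and exo Z-alkene. The E-alkene paths end in the diene `C=C/C=C/c1ccccc1F`, the Z-alkene paths in the diene `C=C/C=C\c1ccccc1F`. Endo and exo name the shape of the transition state, where the reacting atoms form a ring of six atoms on each path.

I set three questions. How long are the two breaking bonds at each transition state? Which barrier belongs to which name? What goes with the barrier across the four?

I take the paths in the order I just named them. The optimised structure has 2.37 Å for C3-S6 and 1.89 Å for C5-O4 at the transition state of the endo E-alkene path. It carries -0.66 e on O4 and -0.19 e on C3. Next I read 2.42 Å for C3-S6 and 1.90 Å for C5-O4 at the transition state of the endo Z-alkene path. It carries -0.66 e on O4 and -0.20 e on C3. Then I read 2.46 Å for C3-S6 and 1.86 Å for C5-O4 at the transition state of the exo E-alkene path. It carries -0.63 e on O4 and -0.18 e on C3. Then comes 2.57 Å for C3-S6 and 1.89 Å for C5-O4 at the transition state of the exo Z-alkene path. It carries -0.64 e on O4 and -0.18 e on C3. Where on the path do these structures stand? The transition state is central in all four paths.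

Now the energies. The level is ωB97M-V/def2-TZVP//B3LYP-D3(BJ)/def2-SVP in the gas phase and the energies are given in electronic energy, unless something else is named; a barrier is counted from the reactant at its lowest located minimum. How high is each barrier? The calculation gives them in rising order of the barrier in electronic energy above the reactant at its lowest located minimum at ωB97M-V/def2-TZVP//B3LYP-D3(BJ)/def2-SVP in the gas phase: the endo E-alkene path, 23.8 kcal/mol; the exo E-alkene path, 26.7 kcal/mol; the endo Z-alkene path, 29.1 kcal/mol; the exo Z-alkene path, 30.8 kcal/mol. I put the two E-alkene paths side by side: the barrier in electronic energy above the reactant at its lowest located minimum at ωB97M-V/def2-TZVP//B3LYP-D3(BJ)/def2-SVP in the gas phase of the exo E-alkene path lies 2.9 kcal/mol above that of the endo E-alkene path. The endo E-alkene path is favoured over the exo E-alkene path, of the paths computed. Some of the levels tried name a different winner. I check the two E-alkene paths at a second level. The endo E-alkene path has an 18.3 kcal/mol barrier in electronic energy above the reactant at its lowest located minimum at B3LYP-D3(BJ)/def2-SVP in the gas phase on the endo E-alkene path. The exo E-alkene path has an 18.3 kcal/mol barrier in electronic energy above the reactant at its lowest located minimum at B3LYP-D3(BJ)/def2-SVP in the gas phase on the exo E-alkene path.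

I go back to the structures and commit to one distance, C3-S6. Side by side, in rising order of the length of C3-S6 at the transition state: the endo E-alkene path, 2.37 Å; the endo Z-alkene path, 2.42 Å; the exo E-alkene path, 2.46 Å; the exo Z-alkene path, 2.57 Å. Does the C3-S6 distance at the transition state go with the barrier here?

Among the four paths, in five of the six pairs that differ in both, the lower barrier in electronic energy above the reactant at its lowest located minimum at ωB97M-V/def2-TZVP//B3LYP-D3(BJ)/def2-SVP in the gas phase goes with the shorter C3-S6 distance at the transition state, in the other one with the longer.

Now the charge on S6. Across the four structures, in rising order of the charge on S6 at the transition state: the exo Z-alkene path, 1.18 e, and the exo E-alkene path, 1.19 e, about the same; the endo E-alkene path, 1.23 e, and the endo Z-alkene path, 1.24 e, about the same. Does that charge go with the barrier here?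

Among the four paths, in three of the four pairs that differ in both, the lower barrier in electronic energy above the reactant at its lowest located minimum at ωB97M-V/def2-TZVP//B3LYP-D3(BJ)/def2-SVP in the gas phase goes with the more positive charge on S6 at the transition state, in the other one with the less positive; in two further pairs the barrier differs though that charge does not.

Now the two sides as separate molecules. For these the calculation lists the paths in rising order of the reaction energy in electronic energy between the separate, relaxed molecules of the two sides at ωB97M-V/def2-TZVP//B3LYP-D3(BJ)/def2-SVP in the gas phase: the endo E-alkene path, 6.7 kcal/mol, and the exo E-alkene path, 6.8 kcal/mol, about the same; the endo Z-alkene path, 8.7 kcal/mol, and the exo Z-alkene path, 8.7 kcal/mol, about the same. Does the reaction energy go with the barrier here?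

Among the four paths, in every pair that differs in both, the lower barrier in electronic energy above the reactant at its lowest located minimum at ωB97M-V/def2-TZVP//B3LYP-D3(BJ)/def2-SVP in the gas phase goes with the lower reaction energy between the separate, relaxed molecules of the two sides; in two further pairs the barrier differs though the reaction energy does not.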